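The forecaster thought first of a ring closure across the five-membered ring. That much can be read off the drawing. The reactant `C[c:2]1[nH][c:5](N)[n:4][cH:9]1` is a five-membered ring in which C2 and C5 both sit next to the ring nitrogen that carries a hydrogen. C2 bears the methyl group and C5 bears the amino group. In the product `C[C:2]12N[C:5]1(N)[N:4]=[CH:9]2` the C5-C2 bond forms. That gives a three-membered ring made of C2, C5 and the nitrogen with the hydrogen, fused to a four-membered ring made of C2, C5, N4 and C9. No atom leaves and no group moves to another atom.

Now the reasoning behind the guesses. The forecaster reasoned that the cost would come from giving up the conjugated ring while two small rings are made in the same step. The forecaster judged that the two substituents would count for little against this. It thought that the amino group would steady the reactant and would give little back once C5 became tetrahedral. It thought that the methyl group would help the new quaternary centre at C2 only slightly. From this the forecaster expected a barrier beyond ordinary thermal chemistry and a product well above the reactant. The forecaster inferred that the transition state should therefore lie close to the product. On the geometry, the forecaster argued that C2 and C5 would already be near each other across the ring, so that the distance left to travel would be small. It expected the new bond to be quite short at the saddle point, though still clearly stretched beyond a normal single bond.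

Next, what the calculation gives, geometry first. As for the course of the path, the path runs in one stage. The saddle point has a single imaginary frequency of 643i cm-1. The calculation puts C5-C2 at 1.73 Å at the transition state, and the closed bicycle has C5-C2 at 1.49 Å at the product end of the path.

A note for myself on definitions: charges are IAO charges and bond orders are Wiberg bond orders in the IAO basis. The calculation gives a bond order of 0.51 for C5-C2 at the transition state, and C5-C2 stands at 52% of its change in bond order. Around the four-membered ring it gives a bond order of 1.17 for C2-C9, a bond order of 1.61 for C9-N4 and a bond order of 0.98 for C5-N4. For the two carbons that join, the starting point has a charge of 0.03 e on C2 at the reactant end of the path and a charge of 0.29 e on C5. At the saddle point the calculation finds a charge of -0.09 e on C2 at the transition state and a charge of 0.43 e on C5.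

Then the energies, and the convention for them: the level is B3LYP-D3(BJ)/def2-SVP in the gas phase and the energies are given in electronic energy, unless something else is named; a barrier is counted from the minimum at the reactant end of the path. The calculation gives a barrier of 97.3 kcal/mol in electronic energy above the minimum at the reactant end of the path at B3LYP-D3(BJ)/def2-SVP in the gas phase. For the whole step it gives a reaction energy of 87.5 kcal/mol in electronic energy between the minima at the two ends of the path at B3LYP-D3(BJ)/def2-SVP in the gas phase.

Now the verdicts, item by item. On the height of the climb: the blind forecast of 75.0 kcal/mol for the barrier in electronic energy above the minimum at the reactant end of the path at B3LYP-D3(BJ)/def2-SVP in the gas phase came out 22.3 kcal/mol too low. On the new bond: the blind forecast of 1.90 Å for C5-C2 at the transition state came out 0.17 Å too long. On where the saddle point sits along the path: the blind forecast that the transition state would be late does not hold: the saddle point is central.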